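`Cl/[CH:9]=[CH:7]/[CH:4]=[O:3].CO[CH:1]=[CH2:6]`

Study notes, this one saddle point. Ring first: O3, C4, C7, C9, C6 and C1 are the atoms where the bonds change in `Cl/[CH:9]=[CH:7]/[CH:4]=[O:3].CO[CH:1]=[CH2:6]>>CO[C@H:1]1[O:3][CH:4]=[CH:7][C@H:9](Cl)[CH2:6]1`. In `[O:3]=[CH:4]/[CH:7]=[CH:9]/Cl` the chlorine stands on C9, and the chain runs C9, C7, C4, O3, ending in the carbonyl oxygen. In `[CH2:6]=[CH:1]OC` the methoxy group stands on C1, and C6 is the methylene end. Two bonds form, C9-C6 and O3-C1, and these close the six-membered ring of the product `CO[C@@H:1]1[CH2:6][C@@H:9](Cl)[CH:7]=[CH:4][O:3]1`. C4-O3 drops to a single bond, C9-C7 drops to a single bond, C6-C1 drops to a single bond, and C7-C4 rises to a double bond. The step drawn here, read from left to right, is a hetero-Diels-Alder reaction of a heterodiene with an alkene. At the saddle point the reacting atoms form a ring of six atoms, and the transition state is exo, with methoxy as the reference group. That saddle point and the minima on both sides were optimised at B3LYP-D3(BJ)/def2-SVP, and each further level below is a single point on those geometries.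

Open questions for later me: how high is the barrier at the geometry's own level, how much energy does the step release, and how far do both numbers differ when the basis set or the functional is swapped? Unless something else is named, barriers are counted from the separated molecules and given in electronic energy, in the gas phase, at B3LYP-D3(BJ)/def2-SVP. On those terms the calculation gives an 11.1 kcal/mol barrier in electronic energy above the separated molecules at B3LYP-D3(BJ)/def2-SVP in the gas phase. The step as a whole comes out with a reaction energy that comes to -36.2 kcal/mol in electronic energy between the separate, relaxed molecules of the two sides at B3LYP-D3(BJ)/def2-SVP in the gas phase.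

First swap: the basis set alone is exchanged, and the functional stays. On those geometries this swap yields an 11.0 kcal/mol barrier in electronic energy above the separated molecules at B3LYP-D3(BJ)/6-31G(d)//B3LYP-D3(BJ)/def2-SVP in the gas phase. Its counterpart for the whole step is a reaction energy that comes to -36.4 kcal/mol in electronic energy between the separate, relaxed molecules of the two sides at B3LYP-D3(BJ)/6-31G(d)//B3LYP-D3(BJ)/def2-SVP in the gas phase. From B3LYP-D3(BJ)/def2-SVP to B3LYP-D3(BJ)/6-31G(d)//B3LYP-D3(BJ)/def2-SVP the barrier, counted from the separated molecules, moves by 0.1 kcal/mol: the two values count as about the same; both barriers are in electronic energy in the gas phase.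

Second swap: the basis set stays, and the functional is exchanged. Now the calculation arrives at a 9.6 kcal/mol barrier in electronic energy above the separated molecules at PBE0-D3(BJ)/def2-SVP//B3LYP-D3(BJ)/def2-SVP in the gas phase. For the step as a whole there is a reaction energy that comes to -44.4 kcal/mol in electronic energy between the separate, relaxed molecules of the two sides at PBE0-D3(BJ)/def2-SVP//B3LYP-D3(BJ)/def2-SVP in the gas phase. From B3LYP-D3(BJ)/def2-SVP to PBE0-D3(BJ)/def2-SVP//B3LYP-D3(BJ)/def2-SVP the barrier, counted from the separated molecules, falls by 1.5 kcal/mol; both barriers are in electronic energy in the gas phase.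

Third swap: functional and basis set are both exchanged, on the same geometries. Here the computed value is an 18.4 kcal/mol barrier in electronic energy above the separated molecules at M06-2X/def2-TZVP//B3LYP-D3(BJ)/def2-SVP in the gas phase. The whole step then has a reaction energy that comes to -36.2 kcal/mol in electronic energy between the separate, relaxed molecules of the two sides at M06-2X/def2-TZVP//B3LYP-D3(BJ)/def2-SVP in the gas phase. From B3LYP-D3(BJ)/def2-SVP to M06-2X/def2-TZVP//B3LYP-D3(BJ)/def2-SVP the barrier, counted from the separated molecules, rises by 7.3 kcal/mol; both barriers are in electronic energy in the gas phase.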